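Which bonds are lost and which are gained in `O=[S:5]1(=O)[CH2:7][CH:6]=[CH:3][C:8](c2cccnc2)=[CH:10][CH2:1]1>>O=[S:5]=O.c1cncc(/[C:8](=[CH:3]/[CH:6]=[CH2:7])[CH:10]=[CH2:1])c1`, and what stands on each side of the arrow?

C7-S5 and C1-S5 are the two bonds that have to break, and no bond has to form between atoms that are unbonded in the reactant. As drawn, from left to right, this step is a cheletropic loss of sulfur dioxide from a 2,7-dihydrothiepine 1,1-dioxide to a hexa-1,3,5-triene whose middle double bond is cis along the chain.

The reactant `O=[S:5]1(=O)[CH2:7][CH:6]=[CH:3][C:8](c2cccnc2)=[CH:10][CH2:1]1` is a seven-membered ring of six carbons and one sulfur. S5 carries two oxygens and is bonded to C7 and C1, each a ring methylene with two hydrogens. From C7 the ring runs to C6, which is double-bonded to C3; C3 is singly bonded to C8, and C8 is double-bonded to C10, which is bonded to C1. C6, C3 and C10 each carry one hydrogen. C8 carries none; its substituent is a pyridine ring, joined through the ring carbon next but one to the nitrogen.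

The product side holds two separate molecules. `O=[S:5]=O` is sulfur dioxide: S5 with its two oxygens and no carbon neighbour. `[CH2:7]=[CH:6]/[CH:3]=[C:8](\[CH:10]=[CH2:1])c1cccnc1` is an open chain of six carbons in the sequence C7, C6, C3, C8, C10, C1, with C7 and C1 as its methylene ends. C7-C6 rises to a double bond, and C10-C1 rises to a double bond. C3-C8 rises to a double bond, the middle one of the chain. On that bond, C3 holds one hydrogen and the arm ending at C7, and C8 holds the pyridine ring and the arm ending at C1. C6-C3 drops to a single bond, and C8-C10 drops to a single bond.

All energies are electronic energies in the gas phase; both levels are run on one set of geometries, from B3LYP-D3(BJ)/def2-SVP; a reaction energy is the difference between the separate, relaxed molecules of the two sides. At B3LYP/def2-SVP this step's reaction energy is 4.7 kcal/mol; at B3LYP-D3(BJ)/def2-SVP it is 13.5 kcal/mol: a shift of +8.8 kcal/mol. Within the class, over 137 counted steps, the median shift is +8.9 kcal/mol and eight of ten fall between +8.4 kcal/mol and +9.9 kcal/mol; this step is among those counted and lies inside that span. For a further step of this class, the class's rule gives its reaction energy at B3LYP-D3(BJ)/def2-SVP as the one at B3LYP/def2-SVP plus 8.9 kcal/mol; the margin is 1.0 kcal/mol, that span's farthest reach from its median; such a margin covers the move from one level to the other and says nothing of the error left at the second. Worked on this step, 4.7 kcal/mol plus 8.9 kcal/mol makes 13.6 kcal/mol; the value computed at B3LYP-D3(BJ)/def2-SVP is 13.5 kcal/mol; 0.1 kcal/mol apart, inside the margin. This step's reaction energy is better taken from ωB97M-V/def2-TZVP, which on the same geometries gives +21.4 kcal/mol.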